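`C[C:8]#[N+:1][S-:5].C/[CH:9]=[N:2]/C`

Two bonds have to be made, C8-C9 and S5-N2, and none has to be broken. The step as drawn is `C[C:8]#[N+:1][S-:5].C/[CH:9]=[N:2]/C>>C[C:8]1=[N:1][S:5][N:2](C)[C@H:9]1C`. As drawn, from left to right, this step is a 1,3-dipolar cycloaddition of a nitrile sulfide to an imine. This way round is computed here as a rival to the other one; whether partners of these two kinds take it in an experiment is not said here.

In `C[C:8]#[N+:1][S-:5]` the chain runs from a methyl group through C8 and N1 to S5, with C8 triply bonded to N1, a formal positive charge on N1 and a formal negative charge on S5. In `C/[CH:9]=[N:2]/C` C9 carries a methyl group and a hydrogen, N2 carries the second methyl group of that partner, and C9 is doubly bonded to N2. C8 and S5 are the two ends of the three-atom unit, while C9 and N2 are the two atoms of the imine. Each end of the unit has to meet one atom of the imine: C8 meets C9, and S5 meets N2.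

The drawn product `C[C:8]1=[N:1][S:5][N:2](C)[C@H:9]1C` holds a five-membered ring. Around that ring the atoms run C8, N1, S5, N2, C9, and the formal charges on N1 and S5 are gone. In the ring S5 holds two single bonds, to N1 and to N2. The drawing has C9-N2 drop to a single bond and takes C8-N1 from a triple to a double bond.

What the drawing leaves open is the energy of this passage and the position of its saddle point. For the path, energies are given in electronic energy at B3LYP-D3(BJ)/def2-SVP in the gas phase, unless something else is named, and a barrier is counted from the complex of the two partners. To follow the new bonds, note that bond orders are Wiberg bond orders in the IAO basis.

The atoms to watch are C8 and C9 on one side of the ring and S5 and N2 on the other. 2% into the stretch of the path in which the bonds change, the electronic energy at B3LYP-D3(BJ)/def2-SVP in the gas phase stands at 13.1 kcal/mol above the complex of the two partners; C8-C9 is 2.60 Å long (bond order 0.05), S5-N2 is 2.85 Å long (0.05).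

Where does the transition state lie? The transition state comes at 39% of the stretch of the path in which the bonds change. How high does the path stand there? The calculation places the saddle point at a 21.7 kcal/mol barrier in electronic energy above the complex of the two partners at B3LYP-D3(BJ)/def2-SVP in the gas phase. Beside it stands a 25.5 kcal/mol barrier in electronic energy above the complex of the two partners at ωB97M-V/def2-TZVP//B3LYP-D3(BJ)/def2-SVP in the gas phase.

How far have the two forming bonds come at the transition state? The two forming bonds have made 35% of their change in bond order at the transition state, on average: by that measure (under 40% early, over 60% late) it is early; where it lies on the way, in per cent of the stretch, is another measure. The path runs in one stage.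

The same two bonds, C8-C9 and S5-N2, are the ones to look at on the product side of the saddle point. 98% into the stretch of the path in which the bonds change, the electronic energy at B3LYP-D3(BJ)/def2-SVP in the gas phase stands at 9.7 kcal/mol below the complex of the two partners; C8-C9 is 1.54 Å long (bond order 0.95), S5-N2 is 2.01 Å long (0.84).

At 98% of that stretch the path is not yet at its end: the energy there lies 8.3 kcal/mol above the minimum at the product end of the path. The step comes with a reaction energy in electronic energy between the minima at the two ends of the path at B3LYP-D3(BJ)/def2-SVP in the gas phase that comes to -18.0 kcal/mol. This step's reaction energy is better taken from ωB97M-V/def2-TZVP, which on the same geometries gives -28.6 kcal/mol.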